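On the left stands `O=C[C:6]([CH:4]=[CH2:9])=[CH2:8]`, with a formyl group on C6, the carbon that links the two alkene units. C8 is the methylene end on C6, and C9 is the methylene end on C4. Its partner is `CN(C)C(=O)C[CH:2]=[O:1]`, where the aldehyde carbon C2 carries a methylene that leads on to a dimethylamide group, and O1 is the aldehyde oxygen. On the right stands `CN(C)C(=O)C[C@H:2]1[CH2:8][C:6](C=O)=[CH:4][CH2:9][O:1]1`.

Two bonds form, C8-C2 and C9-O1. C6-C4 rises to a double bond, and C8-C6, C4-C9 and C2-O1 each drop to a single bond. The product ring has six atoms: O1, C2, C8, C6, C4 and C9. As drawn, from left to right, this step is a hetero-Diels-Alder reaction of a diene with a heterodienophile.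

The forecaster reasoned that the formyl group on C6 would drain electron density from C8 and make the diene a poor donor. The forecaster judged the carbonyl partner to be electron-poor as well. It thought the methylene on C2 would donate only weakly. A carbonyl adding to a diene with no acid to polarize it was expected to be sluggish. The pairing should give little orbital matching in either direction. The forecaster expected a barrier somewhat above that of an all-carbon cycloaddition of similar substitution.

For the overall energy change, the forecaster reasoned that trading a carbon-carbon and a carbon-oxygen pi bond for two new single bonds would be downhill. It expected the strong carbonyl pi bond to keep the energy release smaller than in an all-carbon cycloaddition. Conjugation of the formyl group with the new ring double bond was expected to help a little.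

The next question is how high the climb is. For the numbers that come now, unless the sentence names something else, read every energy as electronic energy at ωB97M-V/def2-TZVP on geometries from B3LYP-D3(BJ)/def2-SVP in the gas phase and every barrier as measured from the separated molecules. The calculation arrives at a 20.7 kcal/mol barrier at ωB97M-V/def2-TZVP//B3LYP-D3(BJ)/def2-SVP in the gas phase, in electronic energy, above the separated molecules. The blind forecast of 27.0 kcal/mol for the barrier in electronic energy above the separated molecules at ωB97M-V/def2-TZVP//B3LYP-D3(BJ)/def2-SVP in the gas phase came out 6.3 kcal/mol too high.

One saddle point can carry several figures. Side by side, with the saddle point and the minima on both sides kept as optimised at B3LYP-D3(BJ)/def2-SVP, the barrier in electronic energy above the separated molecules in the gas phase comes to 14.8 kcal/mol at B3LYP-D3(BJ)/def2-SVP, 12.5 kcal/mol at PBE0-D3(BJ)/def2-SVP, 16.0 kcal/mol at PBE0-D3(BJ)/def2-TZVP, 20.6 kcal/mol at ωB97X-D/6-311+G(d,p) and 20.7 kcal/mol at ωB97M-V/def2-TZVP. Take the shifts one at a time. Going from B3LYP-D3(BJ)/def2-SVP to PBE0-D3(BJ)/def2-SVP//B3LYP-D3(BJ)/def2-SVP, in electronic energy in the gas phase, lowers the barrier, counted from the separated molecules, by 2.3 kcal/mol. Next, going from B3LYP-D3(BJ)/def2-SVP to PBE0-D3(BJ)/def2-TZVP//B3LYP-D3(BJ)/def2-SVP, in electronic energy in the gas phase, raises the barrier, counted from the separated molecules, by 1.2 kcal/mol. Then, going from B3LYP-D3(BJ)/def2-SVP to ωB97X-D/6-311+G(d,p)//B3LYP-D3(BJ)/def2-SVP, in electronic energy in the gas phase, raises the barrier, counted from the separated molecules, by 5.8 kcal/mol.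

Now to where the step leads. The path shows a -16.2 kcal/mol reaction energy at ωB97M-V/def2-TZVP//B3LYP-D3(BJ)/def2-SVP in the gas phase, in electronic energy, between the minima at the two ends of the path. The same two minima show a -14.8 kcal/mol reaction energy at B3LYP-D3(BJ)/def2-SVP in the gas phase, in electronic energy, between the minima at the two ends of the path. The step also carries a -32.8 kcal/mol reaction energy at ωB97M-V/def2-TZVP//B3LYP-D3(BJ)/def2-SVP in the gas phase, in electronic energy, between the separate, relaxed molecules of the two sides. The blind forecast of -21.0 kcal/mol for the reaction energy in electronic energy between the separate, relaxed molecules of the two sides at ωB97M-V/def2-TZVP//B3LYP-D3(BJ)/def2-SVP in the gas phase came out 11.8 kcal/mol too high.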